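The forecaster could see two drawn reactants, one drawn product, and the list of bonds that change. No geometry of the saddle point and no energy were available to it. The reactants are the alkene `C/[CH:2]=[CH:7]\C` and the imidic acid `[H]/N=[C:4](\C)[OH:6]`, and the single product is `[H]/N=[C:4](\C)[CH:7](C)[CH:2](C)[OH:6]`. Reading the drawings side by side, C4-C7 forms and O6-C2 forms. C4-O6 breaks. C2-C7, drawn double in the alkene, drops to a single bond in the product. The four reacting atoms C4, O6, C2 and C7 make up a ring of four atoms at the transition state, and the carbon-nitrogen double bond is drawn unchanged on both sides.

The forecaster pictured the step as an exchange of a single bond and a double bond among four centres in one event. It reasoned that such an exchange of two electron pairs should be electronically unfavourable, with new bonds that would have to form while the old carbon-oxygen bond was only partly broken. The forecaster argued that the overlap in the small ring would be poor, and it expected a very high barrier for that reason. The forecaster thought that the methyl groups on the alkene carbons and the nitrogen next to C4 could take up partial positive character, but it expected this help to change the barrier only slightly. The forecaster judged that the trade of bonds should leave the two sides roughly balanced in energy. From a high barrier and balanced energetics the forecaster inferred that the transition state would be central. It therefore expected the forming carbon-carbon bond to be long there, and it expected the breaking carbon-oxygen bond to be substantially stretched.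

What does the four-membered ring look like at the saddle point? The calculation gives C4-C7 at 1.78 Å and O6-C2 at 1.90 Å and C4-O6 at 1.57 Å at the transition state. A word on definitions belongs here: by bond order is meant the Wiberg bond order in the IAO basis, by charge the IAO charge, at B3LYP-D3(BJ)/def2-SVP on the data set's geometries. With these definitions the calculation gives a bond order of 0.63 for C4-C7 at the transition state, a bond order of 0.72 for C4-O6 and a bond order of 0.42 for O6-C2. For the former double bond of the alkene it gives a bond order of 1.17 for C2-C7. On how far the new carbon-carbon bond has come: C4-C7 has made 64% of its change in bond order. On the average over the ring: the three forming and breaking bonds have made 47% of their change in bond order on average.

The question of height comes next, and it needs a convention: unless something else is named, an energy here is an electronic energy at B3LYP-D3/TZVP in the gas phase, and a barrier is counted from the separate reactants, each as the data set optimised it on its own. The RGD1 data set gives the energies, at B3LYP-D3/TZVP; ours, on the set's geometries, are the bond orders and charges, at B3LYP-D3(BJ)/def2-SVP; the set assigned the saddle point to this reaction with a trained classifier, and it reports no path followed from it at a DFT level. For the forward direction the calculation gives a 62.4 kcal/mol barrier in electronic energy at B3LYP-D3/TZVP in the gas phase (above the separate reactants, each as the data set optimised it on its own). Between the two sides it gives a reaction energy in electronic energy at B3LYP-D3/TZVP in the gas phase (between the molecules of the two sides, each as the data set optimised it on its own) that comes to -7.5 kcal/mol. At this level the calculation makes the step more downhill than the rough balance that was forecast. For the way back it gives a reverse barrier of 69.9 kcal/mol in electronic energy at B3LYP-D3/TZVP in the gas phase (above the product as the data set optimised it on its own).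

The verdicts can now be taken item by item. On the barrier: the blind forecast of 58.0 kcal/mol for the barrier in electronic energy at B3LYP-D3/TZVP in the gas phase (above the separate reactants, each as the data set optimised it on its own) lies 4.4 kcal/mol under the calculated value. On the position of the transition state: the blind forecast that the transition state would be central holds: the saddle point is central. On the forming carbon-carbon bond: the blind forecast of 2.15 Å for C4-C7 at the transition state is 0.37 Å longer than the calculated value. On the breaking carbon-oxygen bond: the forecast of 1.95 Å for C4-O6 is 0.38 Å longer than the calculated value.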